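I start with what is drawn. One molecule is `C[C:8]#[N+:1][O-:9]`: a methyl group on C8, then N1 with a positive formal charge, then O9 with a negative one. The other is `CO[C:4]1=[CH:2]CCCC1=O`: a six-membered ring with a C4-C2 double bond. C4 bears a methoxy group and sits next to the ring carbonyl carbon. C2 bears one hydrogen and a ring methylene neighbour.

Now the product, `CO[C@@:4]12C(=O)CCC[C@@H:2]1[O:9][N:1]=[C:8]2C`. I read off the changes. C8-C4 is a new bond. O9-C2 is a new bond. So two bonds form and none breaks. C8-N1 is drawn triple on the left and double on the right. C4-C2 drops to a single bond. A second ring is now fused onto the six-membered one, and C4 and C2 are the two shared carbons. C4 ends up with four non-hydrogen neighbours: the methoxy oxygen, the carbonyl carbon, C2 and C8.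

At the saddle point the reacting atoms C8, N1, O9, C2 and C4 form a ring of five atoms. I commit to that as the step.

Next I need energies, and a convention comes before any of them: barriers are counted from the separated molecules; unless something else is named they are given in electronic energy, in the gas phase, at B3LYP-D3(BJ)/def2-SVP. That level is also the one at which the saddle point and the minima on both sides were optimised; every other level is a single point on those structures.

How high is the barrier at the geometry's own level? The computed answer is a barrier of 8.4 kcal/mol in electronic energy above the separated molecules at B3LYP-D3(BJ)/def2-SVP in the gas phase. What does the step release? Here I get a reaction energy of -34.6 kcal/mol in electronic energy between the separate, relaxed molecules of the two sides at B3LYP-D3(BJ)/def2-SVP in the gas phase.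

How far does the barrier differ at the other levels? I take them by name, one at a time.

The next level yields a barrier of 11.6 kcal/mol in electronic energy above the separated molecules at PBE0-D3(BJ)/def2-TZVP//B3LYP-D3(BJ)/def2-SVP in the gas phase. Against the geometry's own level, in electronic energy in the gas phase, the change from B3LYP-D3(BJ)/def2-SVP to PBE0-D3(BJ)/def2-TZVP//B3LYP-D3(BJ)/def2-SVP raises the barrier, counted from the separated molecules, by 3.2 kcal/mol. Its companion value is a reaction energy of -37.2 kcal/mol in electronic energy between the separate, relaxed molecules of the two sides at PBE0-D3(BJ)/def2-TZVP//B3LYP-D3(BJ)/def2-SVP in the gas phase.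

On to the third name, where the calculation finds a barrier of 13.7 kcal/mol in electronic energy above the separated molecules at ωB97X-D/6-311+G(d,p)//B3LYP-D3(BJ)/def2-SVP in the gas phase. As for the shift, in electronic energy in the gas phase, the change from B3LYP-D3(BJ)/def2-SVP to ωB97X-D/6-311+G(d,p)//B3LYP-D3(BJ)/def2-SVP raises the barrier, counted from the separated molecules, by 5.3 kcal/mol. Beside it stands a reaction energy of -38.9 kcal/mol in electronic energy between the separate, relaxed molecules of the two sides at ωB97X-D/6-311+G(d,p)//B3LYP-D3(BJ)/def2-SVP in the gas phase.

One name is left, and it comes with a barrier of 16.2 kcal/mol in electronic energy above the separated molecules at ωB97X-D/def2-TZVP//B3LYP-D3(BJ)/def2-SVP in the gas phase. The two sides are separated by a reaction energy of -36.4 kcal/mol in electronic energy between the separate, relaxed molecules of the two sides at ωB97X-D/def2-TZVP//B3LYP-D3(BJ)/def2-SVP in the gas phase. For the final shift, in electronic energy in the gas phase, the change from B3LYP-D3(BJ)/def2-SVP to ωB97X-D/def2-TZVP//B3LYP-D3(BJ)/def2-SVP raises the barrier, counted from the separated molecules, by 7.8 kcal/mol.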